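In `C[C@H:7]([C:8](C(=O)C(F)(F)F)=[O:5])[Si:6](C)(C)C>>C/[CH:7]=[C:8](\C(=O)C(F)(F)F)[O:5][Si:6](C)(C)C`, Si6-O5 has to be made and Si6-C7 has to be broken.

As drawn, from left to right, this step is a 1,3-shift of a silyl group from carbon to oxygen.

What is the reactant? It is an open chain with two adjacent carbonyl groups. The first of them is C8 with its oxygen O5. The second carbonyl carbon is bonded to C8 on one side and to a trifluoromethyl group on the other, so the chain ends in a trifluoroacetyl group.

What stands on the carbon that gives up the silicon? C7 is a stereocentre with four different partners: a hydrogen, a methyl group, C8 and Si6. Si6 carries three methyl groups besides C7, which makes the migrating unit a trimethylsilyl group.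

Which atoms does the shift connect? Si6 is bonded to C7, C7 to C8, and C8 to O5. Si6 and O5 therefore stand at the two ends of a chain of four atoms, and the silicon passes from one end of that chain to the other with its three methyl groups still in place.

What is new in the product? Si6-O5 now joins the silicon to the oxygen, C7-C8 rises to a double bond, and C8-O5 drops to a single bond. C7 bears the hydrogen and the methyl group and is a stereocentre no longer. C8 bears O5 and the trifluoroacetyl group, which stands on the same side of the new double bond as the methyl group on C7.

Gas phase, electronic energies, barriers from the reactant at its lowest located minimum; the geometries come from B3LYP-D3(BJ)/def2-SVP. -1.7 kcal/mol: by so much this step's barrier moves from B3LYP-D3(BJ)/def2-SVP, 35.0 kcal/mol, to B3LYP-D3(BJ)/def2-TZVP, 33.3 kcal/mol. Its class, 118 steps computed alike, has a median of -1.6 kcal/mol for that change, with eight of ten from -2.1 kcal/mol to -1.2 kcal/mol: this step lies inside that span. What to allow for on a next step of this class computed alike: 0.5 kcal/mol around the barrier at B3LYP-D3(BJ)/def2-SVP with the class's median added, as in eight of ten or more of these steps. This step's own sum, 33.4 kcal/mol, misses its barrier at B3LYP-D3(BJ)/def2-TZVP by 0.1 kcal/mol: within the allowance; with nothing added the two barriers lie 1.7 kcal/mol apart; this step is itself among the 118 steps counted.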